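`N#Cc1cccc([C:2]2=[CH:6][CH2:7][S:1](=O)(=O)[CH2:9][CH:3]=[CH:10]2)c1>>N#Cc1cccc(/[C:2]([CH:6]=[CH2:7])=[CH:10]/[CH:3]=[CH2:9])c1.O=[S:1]=O`

`CCO[C:2]1=[CH:6][CH2:7][S:1](=O)(=O)[CH2:9][CH:3]=[CH:10]1>>CCO/[C:2]([CH:6]=[CH2:7])=[CH:10]/[CH:3]=[CH2:9].O=[S:1]=O`

Read from left to right, both reactions drawn here are of one class: each is a cheletropic loss of sulfur dioxide from a 2,7-dihydrothiepine 1,1-dioxide to a hexa-1,3,5-triene whose middle double bond is cis along the chain.

The single change between the two structures is the group on C2: the 3-cyanophenyl member carries there a benzene ring bound through one ring carbon, with a cyano group meta to that link, and the ethoxy member carries an ethoxy group bound through its oxygen. All other atoms of the two reactants are the same. Each reactant is a seven-membered ring of six carbons and one sulfur. S1 bears two oxygens and is flanked by the methylene carbons C7 and C9. C6 is double-bonded to C2 and C3 to C10, and a single bond joins C2 to C10. In both members C7-S1 and C9-S1 break, and no pair of unbonded atoms becomes bonded. C7-C6, C2-C10 and C3-C9 each rise to a double bond, while C6-C2 and C10-C3 drop to single bonds. The varied group stands on C2, an atom that keeps both its ring neighbours and sits on neither breaking bond: C6 lies between it and C7, and C10 and C3 lie between it and C9. C2 is the shared end of C6-C2 and C2-C10. The products are sulfur dioxide, which takes S1 with its two oxygens, and an open chain of the six ring carbons, ending in C7 and C9, with the group still on C2.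

One set of geometries, from the gas phase, serves both media; gaps of 1.0 kcal/mol or less are left uncalled; every barrier below is an electronic energy at B3LYP-D3(BJ)/def2-SVP; both members' barriers are counted from the reactant at its lowest located minimum. The 3-cyanophenyl member comes to a barrier of 20.2 kcal/mol in the gas phase, the ethoxy member to one of 20.4 kcal/mol; the gap, 0.2 kcal/mol, is too close to call. The 3-cyanophenyl member's barrier stands at 21.4 kcal/mol and the ethoxy member's at 20.1 kcal/mol in a conductor-like polarizable continuum model of acetonitrile, a gap of 1.3 kcal/mol with the ethoxy member as the lower. Going from the gas phase to the conductor-like model of acetonitrile, the barrier of the 3-cyanophenyl member moves by +1.2 kcal/mol, that of the ethoxy member by -0.3 kcal/mol; the gap between the two, counted as the ethoxy member's barrier less the 3-cyanophenyl member's, changes from +0.2 kcal/mol to -1.3 kcal/mol, by 1.5 kcal/mol. Taking the counted pairs of the class together, 128 pairs of 92 reactions, the same change of medium moves a barrier by 1.2 kcal/mol in the median and a pair's gap by 0.3 kcal/mol, sizes without sign; eight of ten gaps move by 0.6 kcal/mol or less; the order that is called in the gas phase, in 67 pairs, stands in the conductor-like model of acetonitrile in 61, is turned round in none and is too close to call in 6; the count holds this pair too. With a further pair of the class in view, the gap in the gas phase carries over to the conductor-like model of acetonitrile as it is, within 0.6 kcal/mol in eight cases of ten; the barriers themselves move at least twice as far: 1.2 kcal/mol in the median against 0.3 kcal/mol; how true the continuum model is lies outside these numbers. The gap of this pair moves by 1.5 kcal/mol, which lies beyond the 0.6 kcal/mol of eight in ten; in the gas phase the two are too close to call; in the conductor-like model of acetonitrile the ethoxy member has the lower barrier.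

How often such an estimate holds was counted on some computed cases of the class; for further cases it may hold less often.

Outside that comparison, on the same geometries, the more reliable ωB97M-V/def2-TZVP gives gas-phase barriers of 37.3 kcal/mol for the 3-cyanophenyl member and 38.2 kcal/mol for the ethoxy member.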